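`N#CC[C:1](=[O:2])[CH:10]=[C:8]=[O:9].C[C:6](C(F)(F)F)=[O:4]`

O2-C6 and C8-O4 are the two bonds to be made in `N#CC[C:1](=[O:2])[CH:10]=[C:8]=[O:9].C[C:6](C(F)(F)F)=[O:4]>>C[C@:6]1(C(F)(F)F)[O:2][C:1](CC#N)=[CH:10][C:8](=[O:9])[O:4]1`. As drawn, from left to right, this step is a [4+2] cycloaddition of an alpha-oxoketene with a carbonyl compound to a 1,3-dioxin-4-one.

What are the two molecules on the left? The alpha-oxoketene `N#CC[C:1](=[O:2])[CH:10]=[C:8]=[O:9]` is an open chain. Its ketone carbon C1 carries O2, a cyanomethyl group and C10. C10 bears one hydrogen and has a double bond to C8, and C8 has a double bond to O9. The carbonyl compound `C[C:6](C(F)(F)F)=[O:4]` is a ketone: its carbon C6 carries a methyl group, a trifluoromethyl group and a double bond to O4.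

What stands on the right? One molecule, `C[C@:6]1(C(F)(F)F)[O:2][C:1](CC#N)=[CH:10][C:8](=[O:9])[O:4]1`. Its ring has six members. In order from O2, the other ring atoms are C1, C10, C8, O4 and C6.

Which bonds change on the way across? O2-C6 forms, and C8-O4 closes the ring. O2-C1 drops to a single bond, and C6-O4 drops to a single bond. C1-C10 rises to a double bond, while C10-C8 drops to a single bond. No bond breaks outright in the drawing.

What sits at the reacting carbons in the product? C6 has four single bonds, to O2, O4, the methyl carbon and the trifluoromethyl carbon, and the drawing gives it a defined configuration. C8 has three partners: C10, O4 and the carbonyl oxygen O9.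

The comparison is of electronic energies in the gas phase; reaction energies are differences between the separate, relaxed molecules of the two sides; one set of geometries, optimised at B3LYP-D3(BJ)/def2-SVP, serves both levels.

At B3LYP-D3(BJ)/def2-SVP this step's reaction energy is -30.3 kcal/mol; at B3LYP-D3(BJ)/def2-TZVP it is -21.1 kcal/mol, a shift of +9.2 kcal/mol.

In this class, with 473 steps counted, shifts run from +6.4 kcal/mol to +9.2 kcal/mol in eight cases of ten, with a median of +7.6 kcal/mol; among those counted, this step lies at the upper end of that span.

On a further step of the class, add 7.6 kcal/mol to the value at B3LYP-D3(BJ)/def2-SVP, and the result estimates its reaction energy at B3LYP-D3(BJ)/def2-TZVP, usually to within 1.6 kcal/mol (how far the span above reaches from its median); the margin is on the shift between the two levels alone, not on how accurate either level is.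

Worked on this step, -30.3 kcal/mol plus 7.6 kcal/mol makes -22.7 kcal/mol; the calculation at B3LYP-D3(BJ)/def2-TZVP has -21.1 kcal/mol; the difference, 1.6 kcal/mol, is inside the margin.

How often such an estimate holds was counted on some computed cases of the class; for further cases it may hold less often.

With the geometries unchanged, a better level, ωB97M-V/def2-TZVP, gives this step a reaction energy of -28.2 kcal/mol.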